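How far does the barrier of this step differ from one level of theory to another?

Let us start with the structures and take the step as drawn: `c1ccc(N2CC[C:1](=[O+:3][O-:2])CC2)cc1>>c1ccc(N2CC[C:1]3(CC2)[O:2][O:3]3)cc1`. C1 is a carbon of a six-membered ring, with a methylene group on each side, and the nitrogen of that ring carries a phenyl group. O3 sits on C1, joined to it by a double bond, and carries the positive formal charge. O3 also holds the terminal O2, which carries the negative formal charge.

As drawn, from left to right, this step is a closure of a carbonyl oxide to a dioxirane. C1-O2 forms, and C1-O3 drops to a single bond. The product has a three-membered ring of one carbon and two oxygens, and that carbon also belongs to the six-membered ring.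

Now to your question. The saddle point and the minima on both sides were optimised at B3LYP-D3(BJ)/def2-SVP, and every other level is a single point on those geometries. Two questions are open. What barrier does each level give for this one saddle point? What reaction energy does each level give for the same two minima?

The setting, unless another is named: electronic energy, B3LYP-D3(BJ)/def2-SVP, the gas phase, with a barrier measured from the reactant at its lowest located minimum.

Take the barrier first: the barrier in electronic energy above the reactant at its lowest located minimum in the gas phase, always with the saddle point and the minima on both sides as optimised at B3LYP-D3(BJ)/def2-SVP, comes to 22.0 kcal/mol at B3LYP-D3(BJ)/def2-SVP, 22.2 kcal/mol at B3LYP/def2-SVP, 20.7 kcal/mol at B3LYP-D3(BJ)/6-31G(d), 22.1 kcal/mol at M06-2X/6-311+G(d,p), 22.1 kcal/mol at M06-2X/6-31G(d) and 21.9 kcal/mol at M06-2X/def2-TZVP.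

Now the reaction energies. The geometry's own level gives a reaction energy of -20.4 kcal/mol at B3LYP-D3(BJ)/def2-SVP in the gas phase, in electronic energy, between the reactant and the product, each at its lowest located minimum. The next level in the series gives a reaction energy of -20.5 kcal/mol at B3LYP/def2-SVP//B3LYP-D3(BJ)/def2-SVP in the gas phase, in electronic energy, between the reactant and the product, each at its lowest located minimum. After it comes a reaction energy of -21.1 kcal/mol at B3LYP-D3(BJ)/6-31G(d)//B3LYP-D3(BJ)/def2-SVP in the gas phase, in electronic energy, between the reactant and the product, each at its lowest located minimum. The first of the remaining levels gives a reaction energy of -29.2 kcal/mol at M06-2X/6-31G(d)//B3LYP-D3(BJ)/def2-SVP in the gas phase, in electronic energy, between the reactant and the product, each at its lowest located minimum. Then comes a reaction energy of -26.0 kcal/mol at M06-2X/6-311+G(d,p)//B3LYP-D3(BJ)/def2-SVP in the gas phase, in electronic energy, between the reactant and the product, each at its lowest located minimum. The series closes with a reaction energy of -26.6 kcal/mol at M06-2X/def2-TZVP//B3LYP-D3(BJ)/def2-SVP in the gas phase, in electronic energy, between the reactant and the product, each at its lowest located minimum.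

What separates each barrier from the one at the geometry's own level? Start with the dispersion term: at B3LYP-D3(BJ)/def2-SVP, in electronic energy, the D3(BJ) dispersion term moves the barrier, counted from the reactant at its lowest located minimum, by 0.2 kcal/mol: the two values count as about the same. For the change of basis set, in electronic energy in the gas phase, the change from B3LYP-D3(BJ)/def2-SVP to B3LYP-D3(BJ)/6-31G(d)//B3LYP-D3(BJ)/def2-SVP lowers the barrier, counted from the reactant at its lowest located minimum, by 1.3 kcal/mol. Now take the remaining three levels, one basis set after another. Here is the first of them: in electronic energy in the gas phase, the change from B3LYP-D3(BJ)/def2-SVP to M06-2X/6-31G(d)//B3LYP-D3(BJ)/def2-SVP moves the barrier, counted from the reactant at its lowest located minimum, by 0.1 kcal/mol: the two values count as about the same. The second is this: in electronic energy in the gas phase, the change from B3LYP-D3(BJ)/def2-SVP to M06-2X/6-311+G(d,p)//B3LYP-D3(BJ)/def2-SVP moves the barrier, counted from the reactant at its lowest located minimum, by 0.1 kcal/mol: the two values count as about the same. And for the third, in electronic energy in the gas phase, the change from B3LYP-D3(BJ)/def2-SVP to M06-2X/def2-TZVP//B3LYP-D3(BJ)/def2-SVP moves the barrier, counted from the reactant at its lowest located minimum, by 0.1 kcal/mol: the two values count as about the same.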